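I start with what is drawn. The methyl member is `Fc1cccc([N:9]=[N+:4]=[N-:1])c1.C[CH:8]=[CH2:6]>>C[C@H:8]1[N:1]=[N:4][N:9](c2cccc(F)c2)[CH2:6]1`. The cyanomethyl member is `Fc1cccc([N:9]=[N+:4]=[N-:1])c1.N#CC[CH:8]=[CH2:6]>>N#CC[C@H:8]1[N:1]=[N:4][N:9](c2cccc(F)c2)[CH2:6]1`. The azide is the same in both. N9 carries the fluorophenyl ring, N4 sits in the middle, and N1 is the terminal nitrogen. The alkene has a methylene end, C6, and a substituted end, C8. N9-C6 forms and N1-C8 forms, so a ring of five atoms closes. The one change sits on C8, a reacting atom: a methyl group there, or a cyanomethyl group. The cyano group itself hangs on the carbon attached to C8. I note that and move on.

The forecaster reasoned that the alkene would act as the electron donor toward the azide. It expected the cyano group to pull electrons through the saturated carbon. That pull should make the alkene a poorer donor and raise the barrier. The forecaster reasoned that the saturated carbon would insulate the double bond, so the difference should stay small. The forecaster concluded that the methyl member would have the lower barrier.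

Now to the energies: unless something else is named, barriers are counted from the separated molecules and given in electronic energy, in the gas phase, at ωB97M-V/def2-TZVP//B3LYP-D3(BJ)/def2-SVP. The blind forecast that the methyl member would have the lower barrier does not hold: the barrier in electronic energy above the separated molecules at ωB97M-V/def2-TZVP//B3LYP-D3(BJ)/def2-SVP in the gas phase for the cyanomethyl member, 18.4 kcal/mol, is lower than that for the methyl member, 19.9 kcal/mol. As for the size of the gap, the blind forecast of 0.8 kcal/mol for the gap by which the methyl member would lie below the other, both barriers taken in electronic energy above the separated molecules at ωB97M-V/def2-TZVP//B3LYP-D3(BJ)/def2-SVP in the gas phase, came out 2.3 kcal/mol too large.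

I want the plain difference between the two members next. The barrier in electronic energy above the separated molecules at ωB97M-V/def2-TZVP//B3LYP-D3(BJ)/def2-SVP in the gas phase of the methyl member lies 1.5 kcal/mol above that of the cyanomethyl member.

Now I look at each transition state, one bond at a time. The group stands on C8. The next bond to ask about is N1-C8. For how far each bond has come, by bond order is meant the Wiberg bond order in the IAO basis, at B3LYP-D3(BJ)/def2-SVP. The two members are about the same in the N1-C8 distance, the share of its change in bond order that N9-C6 has made and the share of its change in bond order that N1-C8 has made, all at the transition state.

I go on to N9-C6, at the methylene end. N9-C6 at the transition state of the methyl member, 2.17 Å, is longer than that bond at the transition state of the cyanomethyl member, 2.13 Å.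

I set the two new bonds side by side now, one member at a time. N1-C8 at the transition state of the methyl member, 2.13 Å, is shorter than N9-C6, 2.17 Å. I turn to the other member. N9-C6 at the transition state of the cyanomethyl member, 2.13 Å, and N1-C8, 2.13 Å, are about the same.

Where on the path do these saddle points stand? The transition state is early in both members.

And where does the step end? The reaction energy in electronic energy between the separate, relaxed molecules of the two sides at ωB97M-V/def2-TZVP//B3LYP-D3(BJ)/def2-SVP in the gas phase for the cyanomethyl member, -31.4 kcal/mol, and that for the methyl member, -32.0 kcal/mol, are about the same.

One pair of barriers remains. The barrier in electronic energy above the separated molecules at B3LYP-D3(BJ)/def2-SVP in the gas phase for the methyl member, 13.8 kcal/mol, is higher than that for the cyanomethyl member, 12.3 kcal/mol.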